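Bonds to make and break, read off the drawn step: `C=C(C)n1c(=O)n(C(=O)[CH:3]=[CH2:9])c2ccccc21.C1CC[CH:6]CC1>>C=C(C)n1c(=O)n(C(=O)[CH:3][CH2:9][CH:6]2CCCCC2)c2ccccc21`. C9-C6 has to form. As drawn, no bond breaks. C9-C3 becomes a single bond. That is my list of bonds, and I commit to it.

As drawn, the step is an attack of a carbon radical on the methylene end of an alkene that bears a carbonyl group.

Next, the neighbours of the three reacting atoms. C6 is the radical carbon of the cyclohexyl radical and carries one hydrogen. The ring around it has six members. C9 carries two hydrogens and is bonded to C3. C3 carries one hydrogen and the carbonyl group. That carbonyl carbon is bonded to a ring nitrogen. This ring is five-membered and fused to a benzene ring. The other ring nitrogen carries a second alkene, and no bond to that alkene changes as drawn. In the product, C3 is drawn as the radical carbon.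

Now the geometry. I need a reference for the double bond. The reactant has a C9-C3 separation of 1.33 Å at the reactant end of the path. How close are C9 and C6 in the transition state, and how stretched is C9-C3 there? The calculation places C9-C6 at 2.44 Å at the saddle point, beside C9-C3 at 1.35 Å at the saddle. For comparison I write down C9-C6 at 1.54 Å at the path's end, with C9-C3 at 1.48 Å in the path's last minimum.

On to the energy. How high is the barrier, and where does the step finish? I fix the terms: numbers mean gas-phase electronic energy, counted from the complex of both partners. Both energies and geometries rest on a neural network potential, OrbMol v2. The climb comes out as a 5.7 kcal/mol barrier. The step closes with a -28.4 kcal/mol reaction energy between the path's two minima. The start is one located arrangement of the partners, in one conformer, which need not be the lowest. The potential stands in for ωB97M-V with def2-TZVPD.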